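The structures as drawn are `O=C(C1=C[C@@H]([C@H]2[C@H]3[C@@H]4[C@@H]([C@H]([C@@H]4C2)CCCCCCCC)C=C[C@@H]13)[OH:9])O.c1c(cc[n+:4](c1)[C:5](C(C)C)=O)N1CCCC1.CC(C([O-:1])=O)C>>C(CCCCC)CC[C@H]1[C@H]2[C@H]3[C@@H]1C=C[C@H]1C(C(O)=O)=C[C@H]([O:9][C:5](=O)C(C)C)[C@@H]([C@@H]31)C2.CC(C([OH:1])=O)C.c1[n:4]ccc(c1)N1CCCC1`. In the substrate, O9 is a hydroxyl oxygen on a ring carbon, and it bears H9. In the isobutyryl pyrrolidinopyridinium, the carbonyl carbon C5 is bonded to the ring nitrogen N4, which carries the formal positive charge. The isobutyrate carries its formal negative charge on O1. In the products, O9 is bonded to C5, O1 bears the former H9, and N4 is a neutral ring nitrogen. O9-C5 and H9-O1 form; C5-N4 and O9-H9 break.

The change drawn is an acyl transfer from an acyl pyridinium ion to an alcohol, with a carboxylate taking the proton.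

How high a barrier should this step have, judged from the structures alone? The forecaster was shown the drawings, the bonds that change, the method and the questions, but no number. The forecaster pictured one concerted event with no stable tetrahedral intermediate. In the gas phase the forecaster expected a tight contact ion pair as the reactant minimum. The forecaster reasoned that this attraction would raise the barrier, because the carboxylate would have to keep its contact with the alcohol while the alcohol reached C5. The forecaster thought that the isopropyl group and the polycyclic frame of the alcohol would also count against the step. Against this, the pyridinium was expected to be highly electrophilic, and the carboxylate was expected to assist by removing the proton. The forecaster reasoned that charge neutralisation would provide a large driving force. The forecaster concluded that the step should remain easy.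

What should the transition state look like? It should have a tetrahedral arrangement at C5, the forecaster expected. The forecaster reasoned that the driving force and the activated cation would make the attack early to intermediate, and that O9-C5 would be long. The forecaster expected C5-N4 to be stretched beyond its reactant value, since expulsion would mainly follow addition.

How high does the barrier lie, then? Throughout, barriers count from the minimum at the start of the path, in gas-phase electronic energy; at the reactant end the molecules lie together as a single complex. OrbMol v2 (a neural network potential) supplied both geometries and energies. The potential imitates ωB97M-V with def2-TZVPD. Each electronic energy carries a correction from a small network trained on similar steps at the potential's target DFT level. The drawn step comes with a -17.1 kcal/mol reaction energy from the first minimum to the last, where the products stay together as one complex. Its transition state gives a barrier of 9.4 kcal/mol. The blind forecast of 12.0 kcal/mol for the barrier was 2.6 kcal/mol too high. A single conformer and arrangement of the partners was followed, and a lower one may exist.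

The Wiberg bond orders are those of GFN2-xTB. How long is the forming bond at the transition state? The optimised structure shows an O9-C5 length of 1.97 Å in the transition structure. The guess of 1.80 Å for O9-C5 ended up 0.17 Å too short. The same structure carries O9-C5 with a bond order of 0.33. The ester has an O9-C5 separation of 1.36 Å at the end of the path.

Where does H9 stand? The reactant has an O9-H9 distance of 1.00 Å at the path's start. The transition state has an O9-H9 length of 1.28 Å at the saddle point and H9-O1 measuring 1.15 Å at the saddle. Its bond orders are O9-H9 with a bond order of 0.33 and H9-O1 with a bond order of 0.50. The product has H9-O1 measuring 0.98 Å at the end of the path.

What remains is the bond to the ring nitrogen. The transition state carries C5-N4 with a bond order of 0.83. The reactant has C5-N4 at 1.46 Å at the start of the path, and the transition state has C5-N4 at 1.52 Å in the transition structure. The guess of 1.62 Å for C5-N4 proved 0.10 Å too long. Electronic energies contain no zero-point energy, while a hydrogen moves in this step. At the end of this path the pyridine has left the carbon; a shallow tetrahedral adduct on the way is not ruled out at the reference level.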